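First reaction, as drawn: `[NH2+]=[CH:10][NH:5][O-:14].C[C:7](=O)[NH2:12]>>C[C:7](=O)[O:14][NH:5][CH:10](N)[NH2:12]`. Second reaction, as drawn: `[O:1]=[CH2:3].C=[C:9]=[CH:8][CH2:15]N>>C=[C:9]([CH2:3][OH:1])/[CH:8]=[CH:15]\N`.

Labelled atoms, going through the first reaction. C10 is the lone carbon of the small charged molecule: it carries one hydrogen, a double bond to an unlabelled nitrogen with two hydrogens and a formal plus charge, and a single bond to N5. N5 is the middle of that chain, with one hydrogen of its own, joined to C10 on one side and to O14 on the other. O14 is the end of the chain, a terminal oxygen with a formal minus charge. The partner is acetamide. C7 is its carbonyl carbon, bearing a methyl group and a doubly bonded oxygen that gets no label, and N12 is its amide nitrogen, with two hydrogens.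

Now the second reaction. O1 and C3 are the oxygen and the carbon of formaldehyde, joined by a double bond, with two hydrogens on C3. The partner is an allene with an amino-bearing carbon at its tail. C9 is the central allene carbon, doubly bonded to an unlabelled methylene end on one side and to C8 on the other. C8 carries one hydrogen and a single bond to C15. C15 is a saturated carbon bearing the amino group, and H15 is one of its two hydrogens.

Next, what changes, starting with the charged molecule and acetamide. C10-N12 forms, C7-O14 forms, and C7-N12 breaks. Read along the product and the atoms come in a row: C7, O14, N5, C10, N12. So the amide nitrogen has moved off its carbonyl carbon and onto C10, and O14 has taken its place on C7. C7 keeps its methyl group and its unlabelled oxygen, now as an acetyl group on O14. C10 ends with three nitrogens around it: N5, N12 and the formerly charged nitrogen, which is now a plain amino group on a single bond. The product is drawn with no formal charges at all. Every hydrogen in this reaction stays on the atom that carried it at the start.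

In the second reaction, C3-C9 forms, O1-H15 forms, and C15-H15 breaks. H15 thus passes from C15 to O1. C3-O1 drops to a single bond, C9-C8 drops to a single bond, and C8-C15 rises to a double bond. C9 keeps its double bond to the methylene end. At the transition state the reacting atoms O1, C3, C9, C8, C15 and H15 form a ring of six atoms. At the end, the carbon and oxygen of formaldehyde are a hydroxymethyl group on C9, the amino group sits on a carbon-carbon double bond at C15, and the allene unit is gone: two carbon-carbon double bonds now lie one single bond apart.

Where the drawings are alike: each reaction has two bonds that form and one that breaks, and each has a molecule with a carbon-oxygen double bond among its starting materials. Where they part: in the acetamide reaction the carbonyl carbon trades one neighbour for another and keeps its double bond to oxygen as drawn, while in the formaldehyde reaction the carbon-oxygen double bond itself goes down to a single bond. The acetamide reaction starts with formal charges on one of its molecules, and the formaldehyde reaction starts with none. The new bonds are carbon-nitrogen and carbon-oxygen in the one, carbon-carbon and oxygen-hydrogen in the other.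

H15 is the one named hydrogen anywhere in this description, and C15-H15 and O1-H15 are its bonds. Laying the drawings side by side, in the second reaction a hydrogen is among the atoms whose bonds form or break, in the first reaction none is; both start from two molecules and end as one; the two are paired because their electronic barriers lie within 5.0 kcal/mol, their heavy atoms within three, they share no molecule and are not of one class.

All barriers here stand at ωB97M-V/def2-TZVP on geometries from B3LYP-D3(BJ)/def2-SVP in the gas phase; each barrier is counted from the separated molecules. A frequency calculation at B3LYP-D3(BJ)/def2-SVP gives the zero-point and thermal terms; the temperature is 298.15 K.

The barrier of the first reaction, kind by kind, in kcal/mol: 24.1 (electronic energy), 26.6 (with zero-point energy), 25.1 (enthalpy), 40.6 (free energy, harmonic, 1 atm), 38.4 (free energy, low modes after Grimme, 1 M).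

The barrier of the second reaction, kind by kind, in kcal/mol: 27.8 (electronic energy), 27.9 (with zero-point energy), 26.6 (enthalpy), 39.4 (free energy, harmonic, 1 atm), 37.5 (free energy, low modes after Grimme, 1 M).

From 1 atm to 1 M both free-energy barriers fall by 1.9 kcal/mol at 298.15 K (RT ln 24.46): in each reaction two molecules become one saddle point. What is left of the last step once the standard state is set aside, about -0.3 in the first reaction and about +0.1 kcal/mol in the second, is the low modes' treatment after Grimme.

In electronic energy the second reaction's barrier is the higher by 3.7 kcal/mol; in free energy (low modes after Grimme, 1 M) the two lie within 1.0 kcal/mol of each other: the gap has closed to within that mark. Zero-point energy gives +2.4, the step to enthalpy -0.2, the step to free energy +2.7 and the last step -0.3 kcal/mol to the first reaction's barrier less the second's: in sum +4.6 kcal/mol, from -3.7 kcal/mol in electronic energy to +0.9 kcal/mol in free energy (low modes after Grimme, 1 M); a plus raises the first reaction's barrier against the second's. The largest of the four parts is that of the step to free energy; among pairs of this kind (a hydrogen at the changing bonds in one reaction alone; both from two molecules to one) chosen as this one is, computed alike, in which one step leads at all, it is that step in 42 of every 100. Going from enthalpy to free energy (harmonic, 1 atm) moves the first reaction's barrier by +15.5 and the second reaction's by +12.8 kcal/mol: the first reaction's step is the higher by 2.7 kcal/mol. Of the first reaction's step of +15.5 kcal/mol from enthalpy to free energy (harmonic, 1 atm), translation gives +10.8, rotation +5.8, the vibrations -1.1 kcal/mol. Of the second reaction's step of +12.8 kcal/mol from enthalpy to free energy (harmonic, 1 atm), translation gives +10.5, rotation +4.2, the vibrations -1.9 kcal/mol. The gap between the two steps comes from the motion of whole molecules (translation and rotation), 1.9 kcal/mol, and, the same way, from the vibrations, 0.8 kcal/mol; in 82 of 100 pairs of this kind in which this step leads the larger of the two differences comes from the motion of whole molecules. As in 67 of 100 pairs of this kind, the reaction with a hydrogen among the atoms whose bonds form or break has the lower zero-point step; this share is counted over all pairs of the kind, and asks only which zero-point step is the lower.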